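`C/[N+:8]([O-:3])=[CH:6]/c1ccc(Cl)cc1.CC(=O)[C:4]#[CH:1]`

Let us start at the whiteboard with the ring of atoms in which the bonds change. It has five members: O3, N8 and C6 from one molecule, C4 and C1 from the other. The three-atom partner is `C/[N+:8]([O-:3])=[CH:6]/c1ccc(Cl)cc1`, where N8 carries a methyl group and a formal positive charge, O3 carries the formal negative charge, and C6 carries the chlorophenyl group. The two-atom partner is `CC(=O)[C:4]#[CH:1]`, an alkyne whose C4 bears the acetyl group and whose C1 bears only a hydrogen. The product we draw is `CC(=O)[C:4]1=[CH:1][O:3][N:8](C)[C@@H:6]1c1ccc(Cl)cc1`.

We read the changes off the drawings. C6-C4 forms and O3-C1 forms, and these two new bonds close the ring. C6-N8 drops to a single bond. The alkyne bond C4-C1 is drawn triple on the left and double on the right. The formal charges on N8 and O3 are gone in the product, and C6 has become a stereocentre.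

That leaves us with questions. Does the ring close in one go, or is there a resting place on the way? Where on the path does the transition state sit? How high is it? And how do the two new bonds stand at the points we choose to look at?

Two conventions go on the board. For the bonds, by bond order is meant the Wiberg bond order in the IAO basis. For the energies, what follows is electronic energy at B3LYP-D3(BJ)/def2-SVP in the gas phase wherever nothing else is named, with each barrier counted from the complex of the two partners.

On the shape of the path, the path runs in one stage. Now we walk along it from the reactant end and stop on the climb, with our eyes on the two gaps at either end of the alkyne, the one between C6 and C4 and the one between O3 and C1: at 26% of the stretch of the path in which the bonds change the electronic energy at B3LYP-D3(BJ)/def2-SVP in the gas phase is 14.0 kcal/mol above the complex of the two partners, with C6-C4 at 2.45 Å (bond order 0.16), O3-C1 at 2.01 Å (0.31).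

Next we ask for the top. In the calculation, the transition state comes at 35% of the stretch of the path in which the bonds change, and judged by how far the bond changes have come, the transition state is early. The climb to it comes out as a barrier in electronic energy above the complex of the two partners at B3LYP-D3(BJ)/def2-SVP in the gas phase that comes to 15.3 kcal/mol. On the same geometries we also have a barrier in electronic energy above the complex of the two partners at ωB97M-V/def2-TZVP//B3LYP-D3(BJ)/def2-SVP in the gas phase that comes to 17.4 kcal/mol.

How do the two new bonds pace themselves through the stretch? For the carbon-carbon bond, C6-C4 is half changed at 51% of the stretch of the path in which the bonds change; for the oxygen-carbon bond, O3-C1 is half changed at 42% of that stretch.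

What remains is the product side of the path. There we look at the same two contacts again, and at where the energy stands relative to our zero: at 74% of the stretch of the path in which the bonds change the electronic energy at B3LYP-D3(BJ)/def2-SVP in the gas phase is 18.0 kcal/mol below the complex of the two partners, with C6-C4 at 1.73 Å (bond order 0.83), O3-C1 at 1.42 Å (1.00).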